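Start with what you can read off the drawing: `c1ccc(/[C:9](=[CH:2]\COC[CH:5]=[CH2:4])[CH:3]=[CH2:1])nc1>>c1ccc([C:9]2=[CH:3][CH2:1][CH2:4][C@H:5]3COC[C@H:2]32)nc1`. What sits on the reacting atoms? C9 carries a pyridine ring, bonded through the ring carbon next to the nitrogen, and C9 stands between C2 and C3. C3 bears the methylene end C1. C2 carries a methylene group that leads through an ether oxygen and a second methylene group to C5, and C5 is double-bonded to the methylene end C4. So one chain ties the four carbons C1, C3, C9 and C2 to the double bond between C4 and C5.

As drawn, from left to right, this step is an intramolecular Diels-Alder reaction.

What has to change? Two new bonds form, C2-C5 and C1-C4. C9-C3 rises to a double bond, while C2-C9, C3-C1 and C5-C4 each drop to a single bond. The product holds a new six-membered ring of C1, C3, C9, C2, C5 and C4, fused to a five-membered ring that contains the oxygen. The saddle point has a cis ring fusion.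

That saddle point and the minima on both sides were optimised at B3LYP-D3(BJ)/def2-SVP, and every other level here is a single point on those geometries. You now have open questions. What does going to M06-2X/6-311+G(d,p) do to the barrier? What does going to PBE0-D3(BJ)/def2-SVP do? How high is the barrier at each level?

One convention comes in here: unless the sentence names something else, read every energy as electronic energy at B3LYP-D3(BJ)/def2-SVP in the gas phase and every barrier as measured from the reactant at its lowest located minimum.

Take the shifts ahead of the barriers. With B3LYP-D3(BJ)/def2-SVP as the reference, M06-2X/6-311+G(d,p)//B3LYP-D3(BJ)/def2-SVP gives a barrier, counted from the reactant at its lowest located minimum, that is 4.0 kcal/mol higher, in electronic energy in the gas phase. And the other single-point level? With B3LYP-D3(BJ)/def2-SVP as the reference, PBE0-D3(BJ)/def2-SVP//B3LYP-D3(BJ)/def2-SVP gives a barrier, counted from the reactant at its lowest located minimum, that is 2.3 kcal/mol lower, in electronic energy in the gas phase.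

Now the barriers themselves, starting from the level of the geometry. Keeping the structures of the saddle point and of the minima on both sides as B3LYP-D3(BJ)/def2-SVP gave them, the barrier in electronic energy above the reactant at its lowest located minimum in the gas phase is 19.8 kcal/mol at B3LYP-D3(BJ)/def2-SVP, 23.8 kcal/mol at M06-2X/6-311+G(d,p) and 17.5 kcal/mol at PBE0-D3(BJ)/def2-SVP.

What about the step as a whole, from the reactant to the product? For this step the calculation gives a reaction energy of -42.9 kcal/mol at B3LYP-D3(BJ)/def2-SVP in the gas phase, in electronic energy, between the reactant and the product, each at its lowest located minimum. Then comes a reaction energy of -42.9 kcal/mol at M06-2X/6-311+G(d,p)//B3LYP-D3(BJ)/def2-SVP in the gas phase, in electronic energy, between the reactant and the product, each at its lowest located minimum. And you close on a reaction energy of -53.7 kcal/mol at PBE0-D3(BJ)/def2-SVP//B3LYP-D3(BJ)/def2-SVP in the gas phase, in electronic energy, between the reactant and the product, each at its lowest located minimum.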